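Groups on and next to the reacting atoms, straight off the drawing: `COC(=O)c1ccc(/[C:5]([CH:4]=[CH2:9])=[CH:3]/[CH:6]=[C:1]=O)cc1>>COC(=O)c1ccc([C:5]2=[CH:4][CH2:9][C:1](=O)[CH:6]=[CH:3]2)cc1`. As drawn, from left to right, this step is a six-electron ring closure of a dienylketene to a cyclohexa-2,4-dienone. On the left, C1 is the ketene carbon, double-bonded to oxygen, with C6 as its one carbon neighbour. C9 is the methylene end of a vinyl group, and that vinyl group is attached to C5 through C4. Besides C4, C5 carries an aryl ring with a methyl ester para to it, and C5 is double-bonded to C3. C3 and C6 each have one hydrogen, and they connect the C3-C5 double bond to the ketene. The reactant is an open carbon chain running from C9 to C1, with double bonds at C4-C9, C3-C5 and C1-C6 and the ketene oxygen at the C1 end.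

The product is a six-membered cyclic ketone. Its ring runs C1, C6, C3, C5, C4, C9 and back to C1. C1 is the ketone carbon, bonded to C6 and C9, and C9 is a ring methylene between C1 and C4.

New on the product side is C1-C9, the one bond that forms, joining the two ends of the chain. No bond breaks as drawn. The remaining change in the drawing is in bond orders: C4-C9 drops to a single bond, C3-C5 drops to a single bond and C1-C6 drops to a single bond, while C5-C4 rises to a double bond and C6-C3 rises to a double bond.

The geometries come from B3LYP-D3(BJ)/def2-SVP and stay the same at both levels; the comparison is of electronic energies in the gas phase; reaction energies are differences between the minima at the two ends of the path. At M06-2X/def2-TZVP this step's reaction energy is -26.7 kcal/mol; at ωB97M-V/def2-TZVP it is -28.8 kcal/mol; the shift is -2.1 kcal/mol. For this class (67 counted steps), the same change of level shifts the reaction energy by -2.0 kcal/mol in the median, by -2.4 kcal/mol to -1.8 kcal/mol in eight of ten; among those counted, this step lies inside that span. For a further step of this class, the class's rule gives its reaction energy at ωB97M-V/def2-TZVP as the one at M06-2X/def2-TZVP less 2.0 kcal/mol, usually to within 0.4 kcal/mol, that span's farthest reach from its median; the margin is on the shift between the two levels alone, not on how accurate either level is. This step by the rule: -26.7 kcal/mol less 2.0 kcal/mol comes to -28.7 kcal/mol; the value computed at ωB97M-V/def2-TZVP is -28.8 kcal/mol, 0.1 kcal/mol away, inside the margin.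

How often such an estimate holds was counted on some computed cases of the class; for further cases it may hold less often.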